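Let us start with what stands on the board. On the left we have `CC[C:8]#[N+:6][O-:4]`, a nitrile oxide with an ethyl group on C8, with C8 joined to N6 and N6 joined to O4. The drawing puts a formal positive charge on N6 and a formal negative charge on O4. On the right we have `CO/[CH:3]=[CH:9]/C#N`, where C3 and C9 share the double bond. C3 carries the methoxy group through its oxygen, and C9 carries the cyano group. The two ends of the nitrile oxide that can take up new bonds are C8 and O4, and the two alkene carbons are C3 and C9.

That gives us a fork, with two ways to pair these ends. On the cyano-bearing carbon at carbon path, C8-C9 forms and O4-C3 forms: `CC[C:8]#[N+:6][O-:4].CO/[CH:3]=[CH:9]/C#N>>CC[C:8]1=[N:6][O:4][C@H:3](OC)[C@H:9]1C#N`. The methoxy group then stands on the ring carbon bonded to O4, and the cyano group stands on the ring carbon bonded to C8. On the cyano-bearing carbon at oxygen path, C8-C3 forms and O4-C9 forms: `CC[C:8]#[N+:6][O-:4].CO/[CH:3]=[CH:9]/C#N>>CC[C:8]1=[N:6][O:4][C@H:9](C#N)[C@H:3]1OC`. Here the two groups have traded places: the cyano group stands on the ring carbon bonded to O4, and the methoxy group stands on the ring carbon bonded to C8. In both products C3-C9 drops to a single bond, C8-N6 drops from a triple to a double bond, and the ring as drawn has five atoms.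

What would one make of this fork from the structures alone? The forecaster reasoned that the methoxy and cyano groups would polarize the alkene in the same direction. It thought that C9 would be the nucleophilic end of the double bond and that C3 would be the electron-poor end. The forecaster judged that C8 would be the electrophilic terminus of the nitrile oxide and O4 the nucleophilic one. It reasoned that pairing C8 with C9 and O4 with C3 would match these polarities, and it thought that the rival pairing would be mismatched. The forecaster expected that the cyano-bearing carbon at carbon path would have the lower barrier, and it guessed a size for the gap between the two.

Now to the energies: the level is ωB97M-V/def2-TZVP//B3LYP-D3(BJ)/def2-SVP in the gas phase and the energies are given in electronic energy, unless something else is named; a barrier is counted from the separated molecules. As for the two barriers, the blind forecast that the cyano-bearing carbon at carbon path would have the lower barrier holds: the barrier in electronic energy above the separated molecules at ωB97M-V/def2-TZVP//B3LYP-D3(BJ)/def2-SVP in the gas phase on the cyano-bearing carbon at carbon path, 11.8 kcal/mol, is lower than that on the cyano-bearing carbon at oxygen path, 18.9 kcal/mol. The blind forecast of 3.0 kcal/mol for the gap by which the cyano-bearing carbon at carbon path would lie below the other, both barriers taken in electronic energy above the separated molecules at ωB97M-V/def2-TZVP//B3LYP-D3(BJ)/def2-SVP in the gas phase, came out 4.1 kcal/mol too small.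

We can now walk each path to its transition state, where the reacting atoms form a ring of five atoms on both. To say how far the bonds have come, we need a measure: the bond orders are of Wiberg's kind, in the IAO basis, at B3LYP-D3(BJ)/def2-SVP. Take the new bonds of `CC[C:8]1=[N:6][O:4][C@H:3](OC)[C@H:9]1C#N`: C8-C9 has made 32% of its change in bond order at the transition state of the cyano-bearing carbon at carbon path, and O4-C3 has made 24% of its change in bond order. Now the new bonds of `CC[C:8]1=[N:6][O:4][C@H:9](C#N)[C@H:3]1OC`: C8-C3 has made 41% of its change in bond order at the transition state of the cyano-bearing carbon at oxygen path, and O4-C9 has made 24% of its change in bond order. C8-C3 is further along than O4-C9 at the transition state of the cyano-bearing carbon at oxygen path. As for the place of these saddle points along the reaction, the transition state is early in both paths.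

Side by side in the calculation, the cyano-bearing carbon at carbon path is favoured over the cyano-bearing carbon at oxygen path, of the paths computed: the barrier in electronic energy above the separated molecules at ωB97M-V/def2-TZVP//B3LYP-D3(BJ)/def2-SVP in the gas phase of the cyano-bearing carbon at oxygen path lies 7.1 kcal/mol above that of the cyano-bearing carbon at carbon path.

What sets the two saddle points apart? We can ask about their synchronicity, and there the synchronicity at the transition state of the cyano-bearing carbon at carbon path, 0.86, is larger than that at the transition state of the cyano-bearing carbon at oxygen path, 0.74. How far have the new bonds come on average? The mean share of their change in bond order that the two forming bonds have made at the transition state of the cyano-bearing carbon at carbon path, 28%, and that at the transition state of the cyano-bearing carbon at oxygen path, 33%, are about the same.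

Next we turn to the two products at the end of the fork: the reaction energy in electronic energy between the separate, relaxed molecules of the two sides at ωB97M-V/def2-TZVP//B3LYP-D3(BJ)/def2-SVP in the gas phase on the cyano-bearing carbon at oxygen path, -36.7 kcal/mol, is higher than that on the cyano-bearing carbon at carbon path, -46.4 kcal/mol. We end on the level of the geometries themselves: the barrier in electronic energy above the separated molecules at B3LYP-D3(BJ)/def2-SVP in the gas phase on the cyano-bearing carbon at oxygen path, 13.6 kcal/mol, is higher than that on the cyano-bearing carbon at carbon path, 7.8 kcal/mol.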